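Four bonds change, and I read them off channel 1 as drawn: `O[C:2](O)=[O:3].C/[CH:4]=[CH:8]\N>>C[CH:4]1[O:3][C:2](O)(O)[CH:8]1N`. C8-C2 forms. C4-O3 forms. C8-C4 drops to a single bond, and C2-O3 drops to a single bond. That is the bond list for this channel, and I write it down.

Now I look at the two reactants. In `O[C:2](O)=[O:3]`, C2 carries two hydroxyl groups and a double bond to O3. In `C/[CH:4]=[CH:8]\N`, C4 carries a methyl group, C8 carries an amino group, and a double bond joins C4 and C8. Channel 1 puts C2 on the carbon with the amino group and O3 on the carbon with the methyl group. Its product is `C[CH:4]1[O:3][C:2](O)(O)[CH:8]1N`, with a ring of four atoms: C4, O3, C2 and C8.

Channel 2 pairs the same atoms the other way round: `O[C:2](O)=[O:3].C/[CH:4]=[CH:8]\N>>C[CH:4]1[C:2](O)(O)[O:3][CH:8]1N`. C4-C2 forms. C8-O3 forms. C8-C4 drops to a single bond here too, and so does C2-O3. Its product is `C[CH:4]1[CH:8](N)[O:3][C:2]1(O)O`, again with a ring of four atoms. The fork comes down to one choice: which carbon of the double bond takes C2, and which takes O3.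

I have three questions. How far has each new bond come at each saddle point? How high is each barrier? What do the charges on the ring atoms look like at each saddle point?

By bond order is meant the Wiberg bond order in the IAO basis, by charge the IAO charge, at B3LYP-D3(BJ)/def2-SVP on the data set's geometries.

I take channel 1. At its saddle point the reacting atoms form a ring of four atoms. On the two new bonds: C8-C2 stands at 53% of its change in bond order at the transition state of channel 1, and C4-O3 stands at 27% of its change in bond order. Which of the pair is further along? At the transition state of channel 1, C4-O3 is less advanced than C8-C2. Where does this saddle point stand between the two sides? The transition state of channel 1 is early.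

I do the same for channel 2, where the reacting atoms again form a ring of four atoms. On its two new bonds: C4-C2 stands at 80% of its change in bond order at the transition state of channel 2, and C8-O3 stands at 14% of its change in bond order. Which of this pair is further along? At the transition state of channel 2, C4-C2 is further along than C8-O3. And the place of this saddle point? The transition state of channel 2 is central.

Next come the heights. What follows is electronic energy at B3LYP-D3/TZVP in the gas phase wherever nothing else is named, with each barrier counted from the separate reactants, each as the data set optimised it on its own. The energies are the RGD1 data set's own, at B3LYP-D3/TZVP; the set assigned each saddle point to its reaction with a trained classifier and reports no path followed from any of them at a DFT level; bond orders and charges are ours, at B3LYP-D3(BJ)/def2-SVP on the data set's geometries. I set the two barriers side by side: going from channel 1 to channel 2 lowers the barrier in electronic energy at B3LYP-D3/TZVP in the gas phase (above the separate reactants, each as the data set optimised it on its own) by 26.1 kcal/mol, from 49.0 kcal/mol to 22.9 kcal/mol. No winner is named among these channels: the data set holds further channels from this reactant that are not told here.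

I turn to the two sides of each equation. The reaction energy in electronic energy at B3LYP-D3/TZVP in the gas phase (between the molecules of the two sides, each as the data set optimised it on its own) on channel 2, -0.2 kcal/mol, is lower than that on channel 1, 4.0 kcal/mol.

That leaves the charges. I take the carbon that bonds to C2, then the carbon that bonds to O3. Channel 1 shows a charge of -0.15 e on C8 at the transition state of channel 1 and a charge of 0.13 e on C4. Channel 2 shows a charge of -0.18 e on C4 at the transition state of channel 2 and a charge of 0.18 e on C8.

Now I look at the two atoms of the carbon-oxygen bond in the reactant, channel beside channel. On C2: the charge on C2 at the transition state of channel 2, 0.59 e, is more negative than that at the transition state of channel 1, 0.66 e. On O3: the charge on O3 at the transition state of channel 2, -0.72 e, is more negative than that at the transition state of channel 1, -0.66 e.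

Does the charge on O3 go along with the barrier here?

In this pair the lower barrier in electronic energy at B3LYP-D3/TZVP in the gas phase goes with the more negative charge on O3 at the transition state.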